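Bonds to sort out in `COC(=O)O[C@@H:5]1[CH2:6][N:2](C)[C:3]1=O>>COC(=O)O[CH:5]=[CH2:6].C[N:2]=[C:3]=O`: C5-C3 and C6-N2. The step drawn here, read from left to right, is a [2+2] cycloreversion of a beta-lactam to an alkene and an isocyanate.

Left side first. The one reactant, `COC(=O)O[C@@H:5]1[CH2:6][N:2](C)[C:3]1=O`, is a four-membered cyclic amide. Its ring runs N2, C3, C5, C6 and closes back on N2. N2 is the amide nitrogen and carries a methyl group. C3 is the carbonyl carbon, with its oxygen doubly bound. C5 carries one hydrogen and the oxygen of a methyl carbonate group, and it is the one stereocentre drawn. C6 is a methylene carbon.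

Right side: two molecules, `[CH2:6]=[CH:5]OC(=O)OC`, which is methyl vinyl carbonate, and `C[N:2]=[C:3]=O`, which is methyl isocyanate. C5-C3 breaks and C6-N2 breaks, and the ring is gone. No pair of atoms gets a connection it lacked on the left. C5-C6 rises to a double bond; this alkene has the carbonate oxygen and one hydrogen on C5, and two hydrogens on C6, a methylene end. N2-C3 rises to a double bond, giving a chain of cumulated double bonds from the methyl-bearing N2 through C3 to the oxygen. The alkene carbon C5 is no stereocentre.

Electronic energies in the gas phase are used throughout; reaction energies are differences between the separate, relaxed molecules of the two sides; only the level of the energy changes: the geometries are those of B3LYP-D3(BJ)/def2-SVP. The reaction energy of this step is 12.1 kcal/mol at M06-2X/def2-TZVP, 14.9 kcal/mol at ωB97M-V/def2-TZVP: a shift of +2.8 kcal/mol. In this class, with 46 steps counted, the shift has its median at +2.5 kcal/mol; +1.6 kcal/mol to +3.2 kcal/mol holds eight of ten; this step is among those counted and lies inside that span. As to a further step of the class, add 2.5 kcal/mol to its reaction energy at M06-2X/def2-TZVP to estimate the one at ωB97M-V/def2-TZVP, allowing 0.9 kcal/mol (how far the span above reaches from its median); the margin is on the shift between the two levels alone, not on how accurate either level is. For this step the rule yields 12.1 kcal/mol plus 2.5 kcal/mol, that is 14.6 kcal/mol, where ωB97M-V/def2-TZVP gives 14.9 kcal/mol; 0.3 kcal/mol apart, inside the margin.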